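`C[CH:9]([CH:2]=O)[CH:1](N)[CH:4](C)C`

I look at what is drawn. C9 carries a methyl group and a formyl group, and the formyl carbon is C2. C1, bonded to C9, carries the amino group. C4, bonded to C1, carries two methyl groups.

The reaction as drawn is `C[CH:9]([CH:2]=O)[CH:1](N)[CH:4](C)C>>C/[CH:9]=[CH:1]\N.C[CH:4](C)[CH:2]=O`.

I go through the bonds one at a time. C4-C2 forms. C1-C4 breaks. C9-C2 breaks. C1-C9 rises to a double bond. So the one molecule splits into two. One has the amino group on a carbon-carbon double bond. The other has the formyl group on C4, which still carries its two methyl groups. At the saddle point the reacting atoms form a ring of four atoms: C1, C9, C2 and C4.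

I fix where the structures come from. The saddle point and the minima on both sides were optimised at B3LYP-D3(BJ)/def2-SVP in gas phase. Every other level is a single point on those geometries.

That leaves three questions. How high is the barrier at each level? What separates the two ends of the path at each level? How far does each single point stand from the geometry's own level?

I need a convention for the energies now: energies are given in electronic energy at B3LYP-D3(BJ)/def2-SVP in the gas phase, unless something else is named, and a barrier is counted from the minimum at the reactant end of the path.

I start with the barrier at the geometry's own level. The calculation gives a 68.1 kcal/mol barrier in electronic energy above the minimum at the reactant end of the path at B3LYP-D3(BJ)/def2-SVP in the gas phase. The first single point carries a 68.8 kcal/mol barrier in electronic energy above the minimum at the reactant end of the path at B3LYP/def2-SVP//B3LYP-D3(BJ)/def2-SVP in the gas phase. The second single point shows a 72.9 kcal/mol barrier in electronic energy above the minimum at the reactant end of the path at M06-2X/def2-TZVP//B3LYP-D3(BJ)/def2-SVP in the gas phase. The third brings a 73.9 kcal/mol barrier in electronic energy above the minimum at the reactant end of the path at ωB97M-V/def2-TZVP//B3LYP-D3(BJ)/def2-SVP in the gas phase.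

Now the two ends of the path, in the same order. I begin with a reaction energy in electronic energy between the minima at the two ends of the path at B3LYP-D3(BJ)/def2-SVP in the gas phase that comes to 11.0 kcal/mol. The first single point has a reaction energy in electronic energy between the minima at the two ends of the path at B3LYP/def2-SVP//B3LYP-D3(BJ)/def2-SVP in the gas phase that comes to 8.9 kcal/mol. The second has a reaction energy in electronic energy between the minima at the two ends of the path at M06-2X/def2-TZVP//B3LYP-D3(BJ)/def2-SVP in the gas phase that comes to 13.0 kcal/mol. The third has a reaction energy in electronic energy between the minima at the two ends of the path at ωB97M-V/def2-TZVP//B3LYP-D3(BJ)/def2-SVP in the gas phase that comes to 14.0 kcal/mol.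

That leaves the third question, and I take the barriers one single point at a time. For the first, going from B3LYP-D3(BJ)/def2-SVP to B3LYP/def2-SVP//B3LYP-D3(BJ)/def2-SVP, in electronic energy in the gas phase, moves the barrier, counted from the minimum at the reactant end of the path, by 0.7 kcal/mol, which counts as about the same. For the second, going from B3LYP-D3(BJ)/def2-SVP to M06-2X/def2-TZVP//B3LYP-D3(BJ)/def2-SVP, in electronic energy in the gas phase, raises the barrier, counted from the minimum at the reactant end of the path, by 4.8 kcal/mol. For the third, going from B3LYP-D3(BJ)/def2-SVP to ωB97M-V/def2-TZVP//B3LYP-D3(BJ)/def2-SVP, in electronic energy in the gas phase, raises the barrier, counted from the minimum at the reactant end of the path, by 5.8 kcal/mol.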